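The question set: follow the reaction `C[CH:2]=[N+:3]=[N-:6].CN(C)C(=O)C[C:8]#[CH:7]>>CN(C)C(=O)C[C:8]1=[CH:7][N:6]=[N:3][C@H:2]1C` along its path, from the reactant end to the product end, and state where its transition state lies and how high its barrier stands.

Two bonds have to be made: C2-C8, which joins the diazo carbon to the internal alkyne carbon, and N6-C7, which joins the terminal nitrogen of the diazo group to the terminal alkyne carbon. C2-N3, drawn double on the left, drops to a single bond. C8-C7, drawn triple on the left, stands as a double bond on the right. The step drawn here, read from left to right, is a 1,3-dipolar cycloaddition of a diazo compound to an alkyne.

Reading the drawing further, C2 carries a methyl group and one hydrogen on both sides of the arrow. C7 carries one hydrogen. C8 carries a methylene group, which links it to the dimethylamide group. In the diazo compound N3 bears the formal positive charge and N6 the formal negative charge; on the right both nitrogens are neutral and joined by a double bond. The product holds a ring of five atoms, which runs from C2 to N3, N6, C7, C8 and back to C2, and C2 is a stereocentre in it. The labels mark C2, N3, N6, C7 and C8 as the reacting atoms; the methyl group and the side chain carry no labels.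

What remains open goes to the calculation. In it, the level is B3LYP-D3(BJ)/def2-SVP in the gas phase, the energies are given in electronic energy and a barrier is counted from the complex of the two partners, unless something else is named. Throughout, bond orders are Wiberg bond orders in the IAO basis.

The two pairs to watch along the path are C2 with C8 and N6 with C7. 2% of the way along the stretch of the path in which the bonds change, the electronic energy at B3LYP-D3(BJ)/def2-SVP in the gas phase lies 8.7 kcal/mol above the complex of the two partners; C2-C8 measures 2.68 Å (bond order 0.06), N6-C7 measures 2.61 Å (0.06).

Where does the transition state lie? The transition state lies at 33% of the stretch of the path in which the bonds change.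

How high does it stand? The calculation gives a 16.8 kcal/mol barrier above the complex of the two partners, in electronic energy at B3LYP-D3(BJ)/def2-SVP in the gas phase. Beside it stands an 18.3 kcal/mol barrier above the complex of the two partners, in electronic energy at ωB97M-V/def2-TZVP//B3LYP-D3(BJ)/def2-SVP in the gas phase.

How far have the bond changes come there? Judged by how far the bond changes have come at the transition state, 27% on average (under 40% early, over 60% late), the transition state is early; the per cent of the stretch says where it lies on the way, which is another measure. Along the path the bonds change in one stage.

On the product side of the saddle point, the pairs to watch stay C2 with C8 and N6 with C7. 99% of the way along the stretch of the path in which the bonds change, the electronic energy at B3LYP-D3(BJ)/def2-SVP in the gas phase lies 42.9 kcal/mol below the complex of the two partners; C2-C8 measures 1.53 Å (bond order 0.98), N6-C7 measures 1.56 Å (1.01). Here, the point at 99% of that stretch is not the path's end: its energy stands 6.7 kcal/mol above the minimum at the product end of the path. The step has a -49.6 kcal/mol reaction energy between the minima at the two ends of the path, in electronic energy at B3LYP-D3(BJ)/def2-SVP in the gas phase.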